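Notes for later. Seeing these structures, the forecaster thought of charge before anything else. The reaction as drawn: `C(c1ccc2c(c(c(o2)-c2c(NS(=O)(C(F)(F)F)=O)cccc2)Br)c1)n1c([c:5](nc1CCC)[Cl:7])C(NC)=O.C1CCC[NH:9]1>>C1[NH+:9](CCC1)[c:5]1c(C(=O)NC)n(c(CCC)n1)Cc1cc2c(cc1)oc(-c1ccccc1NS(=O)(=O)C(F)(F)F)c2Br.[Cl-:7]`

In kind, the step is an attack by a neutral amine at a chlorine-bearing heteroaryl carbon.

The substrate carries chlorine on C5, and the pyrrolidine brings N9 with its hydrogen. The ring that holds the chlorine has five atoms, two of them nitrogen. In the products C5-N9 is a new bond and C5-Cl7 is lost. N9 bears a positive charge there, and the chlorine stands apart as chloride.

The forecaster reasoned that the neutral pair must separate charge to reach the top, and that nothing outside the molecules would steady that separation. It thought this would be the main thing pushing the barrier up. The forecaster judged the ring electron rich for this chemistry, and it thought that this would disfavour attack. Some help should come from the adjacent ring nitrogen and from the amide group. The alkylated ring nitrogen should offset part of that help. The forecaster reasoned that the strongly uphill charge separation would make the transition state late. It expected C5-N9 to be largely formed but longer than a normal single bond. It expected C5-Cl7 to be clearly stretched, with much ionic character. The forecaster guessed a figure for the barrier and one for each of the two lengths.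

Over to the calculation. Both energies and geometries were obtained with a neural network potential, OrbMol v2. The scale is gas-phase electronic energy, from the separate molecules, unless noted.

How high is the step? The calculation gives a barrier of 21.4 kcal/mol. The blind guess of 42.0 kcal/mol for the barrier ended up 20.6 kcal/mol too high. The path started from a single initial conformer.

Next, the two bonds at the transition state. The charges and the Wiberg bond orders are those of GFN2-xTB. The attacking side shows a C5-N9 bond order of 0.46 at the saddle with a C5-N9 separation of 1.82 Å at the saddle point. The guess of 1.70 Å for C5-N9 turned out 0.12 Å too short. In the product, the same bond shows C5-N9 of length 1.45 Å at the end of the path.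

As for charge, the substrate has taken up charge at the saddle point, and the pyrrolidine has given up charge at the transition state.

The leaving side comes now. The reactant has C5-Cl7 of length 1.72 Å at the reactant end. The saddle point shows a C5-Cl7 bond order of 0.80 in the transition structure with a C5-Cl7 separation of 1.89 Å at the saddle point. The guess of 2.25 Å for C5-Cl7 came out 0.36 Å too long. The potential approximates ωB97M-V with def2-TZVPD. The energy of the saddle point was lowered by three tenths of a kcal/mol, to match DFT on similar steps.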